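Notes to self on this ring closure. Start from the drawing: `C=C(/[CH:3]=[C:5](/C)O)[NH:8]C`. N8 is a secondary amine nitrogen carrying one methyl group and one hydrogen, and it sits on a carbon that also bears an exocyclic methylene. That same carbon is bonded to C3, a vinylic carbon with one hydrogen, and C3 is double-bonded to C5. C5 carries a methyl group and a hydroxyl group. Counting along the chain, N8, the methylene-bearing carbon, C3 and C5 are four atoms in a row, so joining the ends closes a four-membered ring.

The product is `C=C1[CH-:3][C@@:5](C)(O)[N@@H+:8]1C`. N8-C5 forms. C5-C3 drops to a single bond. As drawn, N8 now has four substituents and a formal positive charge, C3 has a formal negative charge, and C5 has become a stereocentre with methyl, hydroxyl, N8 and C3 around it. The exocyclic methylene is drawn unchanged, and it stands next to C3.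

Only one bond is made and none is broken, so the whole step is one closure plus a shift of charge. Questions to carry along: how high is the saddle point above the open chain? How far above the open chain does the ring product sit? And what number comes out when other levels are evaluated on these structures?

Convention for everything below: barriers are counted from the minimum at the reactant end of the path; unless something else is named they are given in electronic energy, in the gas phase, at B3LYP-D3(BJ)/def2-SVP. The saddle point and the minima on both sides were optimised at that level, and the other levels are single points on those structures.

At the geometry's own level the closure has a barrier of 57.9 kcal/mol in electronic energy above the minimum at the reactant end of the path at B3LYP-D3(BJ)/def2-SVP in the gas phase. Going through the other levels by name, the calculation finds a barrier of 59.0 kcal/mol in electronic energy above the minimum at the reactant end of the path at B3LYP/def2-SVP//B3LYP-D3(BJ)/def2-SVP in the gas phase. Next in the list is a barrier of 58.4 kcal/mol in electronic energy above the minimum at the reactant end of the path at M06-2X/def2-TZVP//B3LYP-D3(BJ)/def2-SVP in the gas phase. The remaining single points give a barrier of 56.6 kcal/mol in electronic energy above the minimum at the reactant end of the path at ωB97M-V/def2-TZVP//B3LYP-D3(BJ)/def2-SVP in the gas phase.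

Now the reaction energies, in the same sequence of levels. For the ring product against the open chain I have a reaction energy of 51.3 kcal/mol in electronic energy between the minima at the two ends of the path at B3LYP-D3(BJ)/def2-SVP in the gas phase. Then comes a reaction energy of 52.9 kcal/mol in electronic energy between the minima at the two ends of the path at B3LYP/def2-SVP//B3LYP-D3(BJ)/def2-SVP in the gas phase. The following entry is a reaction energy of 48.6 kcal/mol in electronic energy between the minima at the two ends of the path at M06-2X/def2-TZVP//B3LYP-D3(BJ)/def2-SVP in the gas phase. The final entry is a reaction energy of 47.6 kcal/mol in electronic energy between the minima at the two ends of the path at ωB97M-V/def2-TZVP//B3LYP-D3(BJ)/def2-SVP in the gas phase.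

Finally the shifts in the barrier, same sequence again. Set against B3LYP-D3(BJ)/def2-SVP, B3LYP/def2-SVP//B3LYP-D3(BJ)/def2-SVP raises the barrier, counted from the minimum at the reactant end of the path, by 1.1 kcal/mol, both in electronic energy in the gas phase. Set against B3LYP-D3(BJ)/def2-SVP, M06-2X/def2-TZVP//B3LYP-D3(BJ)/def2-SVP moves the barrier, counted from the minimum at the reactant end of the path, by 0.5 kcal/mol, which counts as about the same, both in electronic energy in the gas phase. Set against B3LYP-D3(BJ)/def2-SVP, ωB97M-V/def2-TZVP//B3LYP-D3(BJ)/def2-SVP lowers the barrier, counted from the minimum at the reactant end of the path, by 1.2 kcal/mol, both in electronic energy in the gas phase.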